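Let's begin at the reactant end of the path. Here is the step as drawn, left side to right side: `CCC[Si-:1](CCC)[S@H+:3]C>>CCC[SiH:1](CCC)[S:3]C`. Take the left side atom by atom. You have a silicon, Si1, carrying two propyl chains and a minus sign. Bonded to it is a sulfur, S3, carrying a methyl group, a hydrogen, H3, and a plus sign. Now read the right side the same way. The two propyl chains stay on Si1 and the methyl group stays on S3, silicon and sulfur are still bonded to each other, the plus and the minus are gone, and the former H3 is now bonded to Si1. Two bonds are in play as drawn: Si1-H3 forms and S3-H3 breaks. You can see that much from the structures alone.

The step drawn here, read from left to right, is a shift of a hydrogen from sulfur to silicon in the Lewis adduct of a silylene with a single thiol molecule, the second half of the insertion into the S-H bond, computed in the gas phase.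

Distances, heights and the place of the transition state have to come from the calculation, and we will take them in turn as we walk along the path. For the numbers ahead, unless the sentence names something else, read every energy as electronic energy at B3LYP-D3(BJ)/def2-SVP in the gas phase and every barrier as measured from the minimum at the reactant end of the path. Also, by bond order is meant the Wiberg bond order in the IAO basis.

Fix your eye on H3 and on its two partners, Si1 and S3. Where do the two bonds stand, and at what energy? In the calculation, 5% into the stretch of the path in which the bonds change, the electronic energy at B3LYP-D3(BJ)/def2-SVP in the gas phase stands at 5.5 kcal/mol above the minimum at the reactant end of the path; Si1-H3 is 2.36 Å long (bond order 0.06), S3-H3 is 1.37 Å long (0.91).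

Now the top of the climb. How high is it? The calculation finds an 8.6 kcal/mol barrier at B3LYP-D3(BJ)/def2-SVP in the gas phase, in electronic energy, above the minimum at the reactant end of the path. Right beside it stands a 12.0 kcal/mol barrier at ωB97M-V/def2-TZVP//B3LYP-D3(BJ)/def2-SVP in the gas phase, in electronic energy, above the minimum at the reactant end of the path.

Where does the transition state lie on the stretch? By the calculation, 59% of the stretch of the path in which the bonds change lies before the transition state. Is that early, central or late? Early or late is judged here by the bond orders: on average the two forming and breaking bonds have come 52% of their way at the transition state (early under 40%, late over 60%), which makes it central; the place on the way, in per cent of the stretch, is a second measure. The path has a single stage.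

Now cross the top and come back to H3, Si1 and S3. Where do the two bonds stand on the far side of the climb? On the computed path, 91% into the stretch of the path in which the bonds change, the electronic energy at B3LYP-D3(BJ)/def2-SVP in the gas phase stands at 2.4 kcal/mol above the minimum at the reactant end of the path; Si1-H3 is 1.53 Å long (bond order 0.81), S3-H3 is 1.97 Å long (0.14).

As computed, the path goes on beyond the point at 91% of that stretch: the energy there is still 56.2 kcal/mol above the minimum at the product end of the path. The step as a whole comes to a -53.8 kcal/mol reaction energy at B3LYP-D3(BJ)/def2-SVP in the gas phase, in electronic energy, between the minima at the two ends of the path.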